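`[NH:2]([c:6]1sc2CCCCc2[c:5]1Cc1n(NC(C)=O)c(S)nn1)[C:7]([c:4]1ccccc1)=[O:1]`

Start with what stays put on both sides of this step: the thiophene fused to its saturated carbon ring, the triazole with its thiol and its acetylamino group, and the methylene bridge running from the triazole to C5. Here is the whole molecule, and you will want to keep it in view: `[NH:2]([c:6]1sc2CCCCc2[c:5]1Cc1n(NC(C)=O)c(S)nn1)[C:7]([c:4]1ccccc1)=[O:1]`. OrbMol v2 (a neural network potential) produced the energies and structures. Now, what moves? Look at C6, the thiophene carbon beside the ring sulfur, which carries N2. N2 also holds H2 and C7, while C7 holds O1 and, through C4, a phenyl ring. No bond forms or breaks: this is a turn around the bond from carbon to nitrogen of an N-aryl amide. The axis is C7-N2, with the thiophene on one end and the benzoyl group on the other. The drawing leaves you some questions. Which groups change sides? C6 and H2 trade places: C6 is on the side of O1 in the first minimum, H2 in the second minimum. What does the top look like? At the transition state both groups on N2 lean toward O1, one on each face of the carbonyl plane. How far has the turn gone there? The dihedral angle O1-C7-N2-H2 reads 64° at the transition state, against about 175° in the first minimum and about 10° in the second minimum. The torsion O1-C7-N2-C6 reads -61° at the saddle point, against about -5° in the first minimum and about -125° in the second minimum. What happens to the axis itself? C7-N2 is 1.36 Å in the first minimum, 1.45 Å at the saddle and 1.39 Å in the second minimum. Does N2 keep its shape? At the saddle point the total of the bond angles around N2 comes to about 335°; it is 360° in the first minimum and 344° in the second minimum. Do the neighbouring bonds take part? A turn about C6-N2 comes with the motion. At the transition state the tilt about C6-N2, counted from flat, comes to about 85°; it is about 75° in the first minimum and about 45° in the second minimum. C7-C4 turns as well on the way. In the first minimum C7-C4 is 1.49 Å, at the saddle point 1.48 Å, in the second minimum 1.49 Å. And the carbonyl? In the first minimum C7-O1 is 1.22 Å, at the saddle point 1.21 Å, in the second minimum 1.22 Å. The potential was trained to match ωB97M-V with def2-TZVPD. Now you can turn to the energies. Barriers count from the starting minimum, as gas-phase electronic energy, unless noted. The climb costs you a 16.6 kcal/mol barrier in electronic energy, and with thermal terms added you pay a free energy barrier of 16.3 kcal/mol at 298 K (low modes treated after Grimme). The path was followed from a single initial conformer. Where does the step end? The end lies 12.8 kcal/mol above the start in electronic energy. What keeps you in the second minimum? You meet a return barrier of 3.8 kcal/mol in electronic energy. In free energy at 298 K the end lies at 12.2 kcal/mol against the start. Only one of the two ways over the top was followed.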